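`C[S@@:1]([CH2:8][CH:5]=[CH2:3])=[N:6]S(=O)(=O)C#N`

How high is the barrier of this step, and how far does the number differ from one level of theory to the next?

S1 carries a methyl group, an allyl chain attached through C8, and a double bond to N6, and N6 bears a sulfonyl group with a cyano group on it. The chain runs from C8 through C5 to the terminal carbon C3. The step is `C[S@@:1]([CH2:8][CH:5]=[CH2:3])=[N:6]S(=O)(=O)C#N>>C[S:1][N:6](S(=O)(=O)C#N)[CH2:3][CH:5]=[CH2:8]`. C3-N6 forms, C8-S1 breaks, C5-C8 rises to a double bond, and C3-C5 and S1-N6 each drop to a single bond. The step drawn here, read from left to right, is a [2,3] rearrangement of an allyl sulfilimine to an N-allyl sulfenamide.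

How high does the saddle point stand at the level of the geometry, and what does each further level give on the same structures? The saddle point and the minima on both sides were optimised at B3LYP-D3(BJ)/def2-SVP; every other level below is a single point on those geometries. Here the level is B3LYP-D3(BJ)/def2-SVP in the gas phase, energies are told in electronic energy and a barrier is measured from the reactant at its lowest located minimum, save where something else is named. The step has a 12.1 kcal/mol barrier at B3LYP-D3(BJ)/def2-SVP in the gas phase, in electronic energy, above the reactant at its lowest located minimum. Beside it stands a reaction energy of -22.6 kcal/mol at B3LYP-D3(BJ)/def2-SVP in the gas phase, in electronic energy, between the reactant and the product, each at its lowest located minimum.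

The dispersion term comes first. In the calculation, the step has a 15.1 kcal/mol barrier at B3LYP/def2-SVP//B3LYP-D3(BJ)/def2-SVP in the gas phase, in electronic energy, above the reactant at its lowest located minimum. The overall change comes with a reaction energy of -21.9 kcal/mol at B3LYP/def2-SVP//B3LYP-D3(BJ)/def2-SVP in the gas phase, in electronic energy, between the reactant and the product, each at its lowest located minimum. At B3LYP-D3(BJ)/def2-SVP, in electronic energy, the D3(BJ) dispersion term lowers the barrier, counted from the reactant at its lowest located minimum, by 3.0 kcal/mol.

The basis set is next, with the dispersion term in place. This single point yields a 17.2 kcal/mol barrier at B3LYP-D3(BJ)/def2-TZVP//B3LYP-D3(BJ)/def2-SVP in the gas phase, in electronic energy, above the reactant at its lowest located minimum. Beside it stands a reaction energy of -11.5 kcal/mol at B3LYP-D3(BJ)/def2-TZVP//B3LYP-D3(BJ)/def2-SVP in the gas phase, in electronic energy, between the reactant and the product, each at its lowest located minimum. With B3LYP-D3(BJ)/def2-SVP as the reference, B3LYP-D3(BJ)/def2-TZVP//B3LYP-D3(BJ)/def2-SVP gives a barrier, counted from the reactant at its lowest located minimum, that is 5.1 kcal/mol higher, in electronic energy in the gas phase.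

A different functional comes next, on two basis sets. The step now has an 18.9 kcal/mol barrier at M06-2X/6-31G(d)//B3LYP-D3(BJ)/def2-SVP in the gas phase, in electronic energy, above the reactant at its lowest located minimum. The overall change comes with a reaction energy of -22.0 kcal/mol at M06-2X/6-31G(d)//B3LYP-D3(BJ)/def2-SVP in the gas phase, in electronic energy, between the reactant and the product, each at its lowest located minimum. With B3LYP-D3(BJ)/def2-SVP as the reference, M06-2X/6-31G(d)//B3LYP-D3(BJ)/def2-SVP gives a barrier, counted from the reactant at its lowest located minimum, that is 6.8 kcal/mol higher, in electronic energy in the gas phase. The second basis set yields a 23.1 kcal/mol barrier at M06-2X/def2-TZVP//B3LYP-D3(BJ)/def2-SVP in the gas phase, in electronic energy, above the reactant at its lowest located minimum. Beside it stands a reaction energy of -13.7 kcal/mol at M06-2X/def2-TZVP//B3LYP-D3(BJ)/def2-SVP in the gas phase, in electronic energy, between the reactant and the product, each at its lowest located minimum. With B3LYP-D3(BJ)/def2-SVP as the reference, M06-2X/def2-TZVP//B3LYP-D3(BJ)/def2-SVP gives a barrier, counted from the reactant at its lowest located minimum, that is 11.0 kcal/mol higher, in electronic energy in the gas phase.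

The final single point brings in a third functional. Here the step has a 20.4 kcal/mol barrier at ωB97X-D/6-311+G(d,p)//B3LYP-D3(BJ)/def2-SVP in the gas phase, in electronic energy, above the reactant at its lowest located minimum. The overall change comes with a reaction energy of -19.7 kcal/mol at ωB97X-D/6-311+G(d,p)//B3LYP-D3(BJ)/def2-SVP in the gas phase, in electronic energy, between the reactant and the product, each at its lowest located minimum. With B3LYP-D3(BJ)/def2-SVP as the reference, ωB97X-D/6-311+G(d,p)//B3LYP-D3(BJ)/def2-SVP gives a barrier, counted from the reactant at its lowest located minimum, that is 8.3 kcal/mol higher, in electronic energy in the gas phase.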